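`C[C:2](=[CH2:7])/[CH:6]=[CH:1]/Cl.O=C[CH:4]=[CH2:9]>>C[C:2]1=[CH:6][C@H:1](Cl)[CH2:9][C@@H:4](C=O)[CH2:7]1`

`C[C:2](=[CH2:7])/[CH:6]=[CH:1]/Cl.NC(=O)[CH:4]=[CH2:9]>>C[C:2]1=[CH:6][C@H:1](Cl)[CH2:9][C@@H:4](C(N)=O)[CH2:7]1`

The pair shown is made of two reactions of a single class: from left to right as drawn, a Diels-Alder reaction each time.

The one change between the two reactions is the group on C4: the formyl member carries a formyl group there, the carbamoyl member a carbamoyl group. The left-hand side of each reaction holds two separate molecules. One is the diene, a chain of four carbons running C7, C2, C6, C1, with double bonds C7-C2 and C6-C1, a methyl group on C2 and a chlorine on C1. The other is the dienophile, with its double bond C4-C9. The right-hand side holds one molecule, a six-membered carbon ring made up of C1, C9, C4, C7, C2 and C6. This ring has two bonds absent from the left-hand side: C7-C4 and C1-C9, each joining an end of the diene to an end of the dienophile. C7-C2, C6-C1 and C4-C9 each drop to a single bond, and C2-C6 rises to a double bond. The changed group sits directly on an atom whose bonds change. On the left-hand side, C4 is one end of the C4-C9 double bond; on the right-hand side, it is a ring atom singly bonded to C7 and C9.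

The four numbers rest on the structures optimised at B3LYP-D3(BJ)/def2-SVP, on which the harmonic frequencies are computed at the same level; two reaction energies within 1.0 kcal/mol of each other are too close to call; otherwise the more negative one is named as the lower; a reaction energy is, for both members, the difference between the separate, relaxed molecules of the two sides, left-hand side subtracted from right-hand side; the level B3LYP-D3(BJ)/def2-SVP and the gas phase are common to the four reaction energies; free energy is meant at 298.15 K, with each molecule as an ideal gas at 1 atm; both reactions join two molecules into one; the entropy lost with the free motion of two molecules enters only the free energy, with a plus sign.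

For the reaction energy in electronic energy the calculation returns -47.8 kcal/mol for the formyl member and -50.1 kcal/mol for the carbamoyl member; the difference comes to 2.3 kcal/mol, and the lower value belongs to the carbamoyl member.

In free energy the formyl member shows a reaction energy of -29.4 kcal/mol, the carbamoyl member one of -31.4 kcal/mol; the difference comes to 2.0 kcal/mol, and the lower value belongs to the carbamoyl member.

On paper, the carbamoyl member's reaction forwards and the formyl member's backwards add up to an exchange, whose energy is the carbamoyl member's reaction energy less the formyl member's.

On going from electronic energy to free energy the reaction energy of the formyl member shifts by +18.4 kcal/mol, the one of the carbamoyl member by +18.7 kcal/mol; the difference reads -2.3 kcal/mol in electronic energy and -2.0 kcal/mol in free energy and so changes by 0.3 kcal/mol.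

For this class the count runs over 3,577 pairs, which draw on 3,821 reactions: signs aside, the median is 18.9 kcal/mol for a reaction energy's shift and 0.4 kcal/mol for a difference's change, and 0.8 kcal/mol bounds the change in eight pairs out of ten; a lower member is named in electronic energy in 2,301 pairs; in free energy that member stays lower in 2,071, gives way in none, and the call is too close in 230; this pair is part of that count.

For a pair of the class that was not counted, carry the difference in electronic energy over unchanged; eight times out of ten the difference in free energy lies within 0.8 kcal/mol of that; the ranking is kept in 2,071 of 2,301 ranked pairs; one reaction energy alone shifts by 18.9 kcal/mol in the median, at least double the 0.4 kcal/mol of a difference; the 0.8 kcal/mol reflects how the differences scatter, not how accurate the harmonic treatment is.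

The rule, applied to this pair, misses by 0.3 kcal/mol, within the 0.8 kcal/mol allowed; in electronic energy as in free energy, the lower reaction energy belongs to the carbamoyl member.

How often such an estimate holds was counted on some computed cases of the class; for further cases it may hold less often.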